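The question is which bonds change in this step and where its barrier stands within its class. In `CC[S@@:8](=O)[O:7][CH2:1][C:5]#[C:6]c1ccccc1OC>>CC[S:8](=O)(=[O:7])[C:6](c1ccccc1OC)=[C:5]=[CH2:1]`, the sulfur S8 of the reactant carries an ethyl group, a doubly bonded oxygen and the singly bonded oxygen O7, and the drawing gives S8 a defined configuration. O7 links S8 to the methylene carbon C1, and C1 is bonded to the alkyne carbon C5. The other alkyne carbon, C6, bears an aryl ring with a methoxy group on the ring carbon adjacent to the one bonded to C6. The step drawn here, read from left to right, is a [2,3] rearrangement of a propargyl sulfinate to an allenyl sulfone.

S8 and C6 have no bond between them in the reactant, and C6-S8 is the new bond of the product. C1-O7 breaks, leaving O7 bonded to S8 alone. O7-S8 rises to a double bond, and S8 in the product bears two doubly bonded oxygens, the ethyl group and C6, with no configuration marked. C5-C1 rises to a double bond, and C1 is a methylene end in the product. C6-C5, a triple bond in the reactant, is a double bond in the product. C5 carries no substituent and is doubly bonded to both neighbours, while C6 bears the aryl ring and S8. At the saddle point the reacting atoms C1, C5, C6, S8 and O7 form a ring of five atoms.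

A barrier is counted from the reactant at its lowest located minimum; a solvent model enters by single points alone, on the geometries optimised in the gas phase; the barriers told here are electronic energies, all at B3LYP-D3(BJ)/def2-SVP. For this step the calculation gives a barrier of 33.7 kcal/mol in the gas phase and of 32.7 kcal/mol in a conductor-like polarizable continuum model of toluene, and the shift is -1.0 kcal/mol. In the class as counted, 85 steps, the median of the shifts is -1.0 kcal/mol, and -1.6 kcal/mol to -0.7 kcal/mol is the span of eight in ten; this step is one of the counted; it lies within that span. As for a further step of this class, the class's rule gives that step's barrier in the conductor-like model of toluene as the one in the gas phase less 1.0 kcal/mol, in most cases within 0.6 kcal/mol (so far does the span reach from its median); the margin is as wide as the shift scatters in the class and says nothing of a model's accuracy; more than half of the median shift is margin here (0.6 kcal/mol of 1.0 kcal/mol): the direction carries to a further step, the size much less so. For the step at hand, 33.7 kcal/mol less 1.0 kcal/mol gives 32.7 kcal/mol, the very value computed in the conductor-like model of toluene, to the tenth; with nothing taken off the gap would be 1.0 kcal/mol.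

How often such an estimate holds was counted on some computed cases of the class; for further cases it may hold less often.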